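`COC[C:6](=[O:1])[C:9]1=[C:2]([CH3:5])CCCC1`

On the carbonyl carbon C6 sit O1, a methoxymethyl group and the ring carbon C9. The oxygen of that group stands one carbon away from C6 and carries a methyl group of its own. C9 is double-bonded to its ring neighbour C2, and C2 carries the methyl carbon C5, with H5 as one of its three hydrogens. None of C2, C6 or C9 bears a hydrogen in the ketone `COCC(=O)C1=C(C)CCCC1`. Its ring has six carbons, and the other four are methylene groups. The step as drawn is `COC[C:6](=[O:1])[C:9]1=[C:2]([CH3:5])CCCC1>>COC/[C:6]([OH:1])=[C:9]1\CCCC[C:2]1=[CH2:5]`. As drawn, from left to right, this step is a [1,5] sigmatropic shift of hydrogen from a methyl group, cis to the carbonyl group, to the oxygen of an enone or enal, giving a dienol. The H5-C5 bond breaks and the H5-O1 bond forms. C5-C2 rises to a double bond, C2-C9 drops to a single bond, C9-C6 rises to a double bond, and C6-O1 drops to a single bond. The product `[CH2:5]=[C:2]1CCCC/[C:9]1=[C:6](/[OH:1])COC` has a hydroxyl group on C6, and its ring carries two exocyclic double bonds on the neighbouring atoms C9 and C2, with C5 now a methylene end bearing two hydrogens. The class here is one where one molecule passes through the saddle point; the barriers stand above the reactant at its lowest located minimum, and B3LYP-D3(BJ)/def2-SVP, gas phase, supplied energies, geometries and harmonic frequencies. At absolute zero the vibrations still hold energy, the zero-point energy; its change up to the saddle point corrects the electronic barrier. On this step a correction of -2.8 kcal/mol links the electronic barrier, 28.0 kcal/mol, to the barrier with zero-point energy, 25.2 kcal/mol. The class is counted over 225 steps: their median correction is -2.6 kcal/mol, and four in five of them fall between -2.8 kcal/mol and -2.5 kcal/mol; the step told here lies at the lower end of that range. An estimate for a further step of the class: its electronic barrier with 2.6 kcal/mol taken off, give or take 0.2 kcal/mol; at least four counted steps in five bear that out. Applied here the rule yields 25.4 kcal/mol, the calculation 25.2 kcal/mol; that leaves 0.2 kcal/mol, which is inside the margin.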